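How high is the barrier when a hydrogen passes from carbon onto a cationic palladium centre? The step runs from start to end as follows: `[Pd+:4]<-1(<-[P:1](CC[P:2]1(C(C)C)C(C)C)(C(C)C)C(C)C)[C@H:3]([CH2:5]c1cc([nH]c1Cl)C(=O)/C=C/c1c(OC)ccc(c1)OC)C(OC)=O>>[PdH+:4]<-1<-2(<-[P:1](C(C)C)(C(C)C)CC[P:2]2(C(C)C)C(C)C)<-[CH:5](c2cc([nH]c2Cl)C(=O)/C=C/c2cc(ccc2OC)OC)=[CH:3]1C(=O)OC`.

What happens here is a beta-hydride elimination at cationic palladium. An arrow in the drawing shows a ligand atom that lends electrons to the metal, and neighbouring carbons with arrows are held side-on as one unit. A neural network potential named OrbMol v2 gave the energies and structures. As drawn, Pd4-H5 forms, and C5-H5 breaks; C5 joins Pd4 as part of the bound alkene. It is not drawn, but at the start H5 and C5 are already held by Pd4, an agostic contact. C3 carries a methyl ester, and C5 carries a chlorinated pyrrole ring whose far side bears an unsaturated ketone ending in a dimethoxyphenyl ring. In the starting complex Pd4 carries bis(diisopropylphosphino)ethane, and the complex carries one positive charge overall, and no counterion was included. On Pd4, C3 lies opposite P2 at the start and the former H5 opposite P1 at the end, and no rearranged form was computed. The bound alkene ends with its two groups on opposite sides of the double bond. This is a single step of the cycle, from a complex treated as formed.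

A blind forecast had before it a note on the starting form, the drawing and the kind of step, and no number. The forecaster reasoned that the agostic start had already committed the metal to the C5-H5 bond, so that much of the cost of reaching the saddle point was paid and only a short slide of H5 onto Pd4 remained, with C5 drawing in as the alkene formed. Such a step was judged shallow at a cationic, electron-poor metal held in a rigid chelating frame. Against this, the forecaster noted that H5 and C5 lay opposite P1, which placed the developing hydride opposite a strong donor, and that the ester on C3 strengthened the Pd4-C3 bond and left the alkene a weaker donor, though a better acceptor; each was taken to add a little cost. The electron-rich pyrrole ring on C5 was counted as a help, since it eased the positive character building at C5 and conjugated with the new double bond. Crowding from the isopropyl groups was thought minor, although the alkene had to lie roughly in the coordination plane at the saddle point, at some price in strain. The forecaster settled on a small barrier and a somewhat late saddle point, with Pd4-H5 almost a full hydride bond and C5-H5 well stretched yet unbroken.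

The calculation gives the geometry first, beginning with the atoms that move. C5-H5 runs from 1.18 Å at the start to 1.70 Å at the saddle point; for C5-H5 at the saddle the forecast was 1.50 Å, 0.20 Å too short. Pd4-H5 is 1.59 Å in the transition state and 1.57 Å at the end; the guess for Pd4-H5 at the saddle, 1.62 Å, lay 0.03 Å too long. At the start Pd4-C5 is 2.34 Å, at the transition state 2.30 Å, and Pd4-C3 is 2.06 Å at the start, 2.17 Å at the saddle and 2.29 Å at the end. C3-C5 is 1.50 Å at the start, 1.41 Å in the transition state and 1.37 Å at the end. Pd4-P1 moves from 2.26 Å through 2.34 Å in the transition state to 2.38 Å, while Pd4-P2 goes from 2.35 Å through 2.28 Å at the saddle point to 2.25 Å. The angle P2-Pd4-H5 goes from 87° in the transition structure to 78° at the end.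

OrbMol v2 imitates ωB97M-V/def2-TZVPD; a small network taught at that level on like steps corrected the electronic energies. Zero-point energy is left out of the electronic energies, while a hydrogen moves in this step. The zero is the first minimum, with gas-phase electronic energy, except where stated. The step carries an activation barrier of 3.1 kcal/mol in electronic energy. The barrier comes from a single initial conformer. For the barrier in electronic energy the guess was 6.0 kcal/mol, 2.9 kcal/mol too high. The end lies at 0.3 kcal/mol in electronic energy against the start, which counts as level. One barrier of the step, forward or back, is near the error of the method. With thermal terms added, the step has a free energy barrier of 2.0 kcal/mol at 298 K and one atmosphere (Grimme's treatment of low modes), and the free energy of the step at 298 K comes to 0.2 kcal/mol. The thermal terms come from the potential without the correction.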